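`C[C:4](C)(C(=O)C(F)(F)F)[C:9](=O)[N:5]=[N+:8]=[N-:1]>>C[C:4](C)(C(=O)C(F)(F)F)[N:5]=[C:9]=O.[N:8]#[N:1]`

`C[C:4](C)(CC#N)[C:9](=O)[N:5]=[N+:8]=[N-:1]>>C[C:4](C)(CC#N)[N:5]=[C:9]=O.[N:8]#[N:1]`

One class holds both reactions shown: taken from left to right as drawn, either one is a Curtius rearrangement.

Single change between the two structures: the trifluoroacetyl member carries a trifluoroacetyl group on C4, and the cyanomethyl member carries a cyanomethyl group there. Left-hand side of each: one molecule, an acyl azide, with C4 bonded to the carbonyl carbon C9, C9 bonded to N5, and the nitrogen chain N5, N8, N1 at the end. Right-hand side of each: two molecules. One is an isocyanate, with C4 bonded to N5, N5 to C9, and C9 to its oxygen. The other is dinitrogen, made of N8 and N1.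

Same bookkeeping for both members. New on the right: C4-N5 forms. Gone from the left: C4-C9 breaks and N5-N8 breaks. C9-N5, single on the left, is double on the right. N8-N1, double on the left, is triple on the right. The formal charges on N8 and N1 are absent on the right.

Placement of the changed group: directly on C4 on both sides, and C4 is an atom whose bonds change, one end of the lost C4-C9 and of the new C4-N5. The trifluoroacetyl group is attached through its carbonyl carbon, the cyanomethyl group through its methylene carbon. That attachment atom is two bonds from C9 on the left and two bonds from N5 on the right.

Two reaction energies within 1.0 kcal/mol of each other are too close to call; otherwise the more negative one is named as the lower; the structures of reactants and products were optimised once, in the gas phase, and both media use them; one definition serves both members: right-hand side less left-hand side, taken between the separate, relaxed molecules of the two sides; what is compared throughout is the electronic reaction energy at B3LYP-D3(BJ)/def2-SVP.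

In the gas phase the reaction energy of the trifluoroacetyl member is -44.2 kcal/mol and that of the cyanomethyl member -45.4 kcal/mol: a difference of 1.2 kcal/mol, and the cyanomethyl member lies lower.

In a conductor-like polarizable continuum model of toluene the trifluoroacetyl member shows a reaction energy of -44.2 kcal/mol, the cyanomethyl member one of -45.2 kcal/mol: a difference of 1.0 kcal/mol, too close to call.

Subtracting the trifluoroacetyl member's reaction energy from the cyanomethyl member's gives the energy of a formal exchange: the cyanomethyl member's reaction forwards, the trifluoroacetyl member's backwards.

The shifts from the gas phase to the conductor-like model of toluene are 0.0 kcal/mol (the trifluoroacetyl member) and +0.2 kcal/mol (the cyanomethyl member); the difference was -1.2 kcal/mol and becomes -1.0 kcal/mol: a change of 0.2 kcal/mol.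

The count for this class covers 297 pairs built from 203 reactions: signs aside, the median is 0.3 kcal/mol for a reaction energy's shift and 0.2 kcal/mol for a difference's change, and 0.5 kcal/mol bounds the change in eight pairs out of ten; 148 pairs can be ranked in the gas phase, and in the conductor-like model of toluene the ranking is unchanged in 139, reversed in none and lost, as too close, in 9; this pair is part of that count.

On a further pair from this class, estimate the difference in the conductor-like model of toluene by the one in the gas phase; eight times out of ten the two lie within 0.5 kcal/mol; the ranking is kept in 139 of 148 ranked pairs; single reaction energies are shifted more, but less than twice as much: 0.3 kcal/mol against 0.2 kcal/mol in the median; whether the continuum model is right in itself, these counts do not say.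

The rule, applied to this pair, misses by 0.2 kcal/mol, within the 0.5 kcal/mol allowed; the cyanomethyl member lies lower in the gas phase, while in the conductor-like model of toluene no lower member can be named.

How often such an estimate holds was counted on some computed cases of the class; for further cases it may hold less often.

With the geometries unchanged, a better level, ωB97M-V/def2-TZVP, gives gas-phase reaction energies of -53.8 kcal/mol for the trifluoroacetyl member and -54.5 kcal/mol for the cyanomethyl member.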